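`N[N:2]([CH:7]=O)[CH2:8][OH:4]`

The bonds to be made and broken run between the labelled atoms N2, C7, C8 and O4 of `N[N:2]([CH:7]=O)[CH2:8][OH:4]>>N[N:2]=[CH2:8].O=[CH:7][OH:4]`. A class means here the same pattern of bonds that form, break or change their order, between the same elements; its members are steps of two public data sets, computed anew. The reactant `N[N:2]([CH:7]=O)[CH2:8][OH:4]` is a hydrazide of formic acid, and all its atoms are neutral as drawn. N2 carries three groups: an unlabelled amino group, the formyl carbon C7 and the methylene carbon C8. C7 bears one hydrogen and a doubly bonded oxygen. C8 bears two hydrogens and the hydroxyl oxygen O4, and O4 bears one hydrogen. The four reacting atoms lie in one chain: C7 is bonded to N2, N2 to C8, and C8 to O4. C7 and O4, the two ends of that chain, share no bond in the reactant. The step starts from a single molecule and ends with two. One bond forms and two break. C7-O4 forms, so the hydroxyl group passes from C8 to C7 with its hydrogen still on O4. N2-C7 breaks, and the formyl carbon leaves the nitrogen. C8-O4 breaks, and C8-N2 rises to a double bond. No bond to hydrogen changes, and the amino group stays on N2. At the saddle point the reacting atoms form a ring of four atoms: N2, C7, O4 and C8. The products are formaldehyde hydrazone `[CH2:8]=[N:2]N`, in which N2 now bears a double bond to C8, and formic acid `O=[CH:7][OH:4]`, in which C7 now bears the hydroxyl group of O4 beside its hydrogen and its doubly bonded oxygen. Geometries from B3LYP-D3(BJ)/def2-SVP; on them electronic energies in the gas phase, barriers from the minimum at the reactant end of the path. -3.6 kcal/mol: by so much this step's barrier moves from M06-2X/def2-TZVP, 66.2 kcal/mol, to ωB97M-V/def2-TZVP, 62.6 kcal/mol. In its class, 143 steps computed alike, the same change comes to -3.2 kcal/mol in the median and to between -3.8 kcal/mol and -2.0 kcal/mol in eight of ten: this step lies inside that span. In eight of ten or more of these steps the class's median, added to the barrier at M06-2X/def2-TZVP, gave the barrier at ωB97M-V/def2-TZVP to within 1.2 kcal/mol: on a next step of the class computed alike allow for that much. On this step itself 66.2 kcal/mol with the median added gives 63.0 kcal/mol, 0.4 kcal/mol from the 62.6 kcal/mol at ωB97M-V/def2-TZVP: within that allowance; without the median added the miss is 3.6 kcal/mol; this step is itself among the 143 steps counted.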